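`[O-]c1ccc(cc1)/C=N\Nc1nnc(s1)-c1n(c(cn1)[N+:8](=O)[O-:4])C.[CH3:5][Br:7]`

The bonds to be made and broken are O4-C5 and C5-Br7, in this drawing: `[O-]c1ccc(cc1)/C=N\Nc1nnc(s1)-c1n(c(cn1)[N+:8](=O)[O-:4])C.[CH3:5][Br:7]>>[CH3:5][O:4][N+:8](=O)c1n(C)c(nc1)-c1nnc(s1)N/N=C\c1ccc(cc1)[O-].[Br-:7]`. O4-C5 forms; C5-Br7 breaks. On the left O4 is bonded to N8 and bears a formal negative charge, and the methyl carbon C5 bears Br7. On the right O4 is bonded to both N8 and C5, and Br7 is bromide. The substrate holds a second oxygen with a formal negative charge, on its benzene ring, and the drawing leaves that one untouched.

As drawn, the step is a substitution of halide by an anion.

What the drawing leaves open is plain. How high does the saddle point lie between these two sides? And what does such a height mean: which kind of energy, counted from where?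

Every height needs its terms named. This text has the setting: gas-phase electronic energy, with barriers counted from the isolated molecules, unless noted. A neural network potential named OrbMol v2 gave both geometries and energies.

How high, then, is the saddle point in bare electronic energy? The step has a barrier of 35.6 kcal/mol in electronic energy above the separate molecules. The path started from one starting conformer.

Is that the figure to keep, or does the kind of energy change it? Free energy comes here with a treatment of low modes, and a sceptic has to ask what that treatment does. After Grimme, each vibration's entropy lies between that of a harmonic oscillator and that of a free rotor, nearer the rotor the softer the vibration, while zero-point energy and enthalpy stay harmonic. The barrier measured from the isolated molecules climbs by 11.5 kcal/mol once free energy (Grimme's treatment of low modes, 1 atm and 298 K) replaces electronic energy. The figure for this kind of energy is a barrier of 47.1 kcal/mol in free energy above the isolated molecules.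

One question remains open: does the height change when the zero moves from the two molecules apart to the two partners in contact? The same saddle point carries a barrier of 39.4 kcal/mol in electronic energy above the complex of both partners. From the partners' complex the electronic barrier is 3.8 kcal/mol higher than from the separate molecules. For free energy, the calculation yields a barrier of 40.7 kcal/mol in free energy above the complex of both partners. The potential approximates ωB97M-V in def2-TZVPD.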